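Let us begin with what the forecaster had in front of it: the structures, the bonds that change, the level and the medium, and not one number from the calculation. It has no energy, no distance and no orbital level, so whatever it says about those it must reason out from the drawing. We write the step on the board: `[CH:7]#[N+:4][CH2-:2].N#CC1=CC(=O)[CH:5]=[CH:8]C1=O>>N#CC1=CC(=O)[C@H:5]2[CH:7]=[N:4][CH2:2][C@H:8]2C1=O`. The step drawn here, read from left to right, is a 1,3-dipolar cycloaddition of a nitrile ylide to an alkene. Partner A is `[CH:7]#[N+:4][CH2-:2]`, which bears C2, N4 and C7, and partner B is `N#CC1=CC(=O)[CH:5]=[CH:8]C1=O`, which bears C5 and C8.

Let us read the drawing slowly. Partner A is a short chain: C7 bears one hydrogen and is triply bonded to N4, N4 carries a formal positive charge, and C2 is a methylene end with a formal negative charge. Partner B is a six-membered ring with two carbonyl groups, a cyano group on one ring double bond, and C5 and C8 as the two carbons of the other ring double bond. One carbonyl group stands next to C5 and the other next to C8. Two bonds form, C7-C5 and C2-C8, while C5-C8 drops to a single bond and N4-C7 drops from a triple to a double bond. The product carries a five-membered ring fused to the six-membered one.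

Now the forecaster's reasoning. The forecaster reasoned that partner A would be among the most electron-rich dipoles, with a high filled orbital concentrated on C2, though it probably mistook the end: in a simple nitrile ylide that orbital is usually larger on the nitrile carbon, C7. The forecaster judged partner B to be a strong acceptor through its two carbonyl groups and its cyano group. It reasoned that C8 would be the more electrophilic carbon, since the carbonyl group next to it should withdraw more strongly through the cyano-bearing carbon, but that reasoning is mistaken: a stronger pull from that carbonyl group would make the far carbon, C5, the more electrophilic one. The forecaster expected C2-C8 to run ahead at the saddle point and C7-C5 to trail it. From so small a frontier gap it expected a low barrier above the separated molecules. The forecaster concluded that the transition state should be early, with long forming bonds.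

We turn to the calculation. The level is ωB97M-V/def2-TZVP//B3LYP-D3(BJ)/def2-SVP in the gas phase, the energies are given in electronic energy and a barrier is counted from the separated molecules, unless something else is named. We can start with the frontier orbitals, where the calculation places the HOMO of partner A at -5.8 eV at B3LYP-D3(BJ)/def2-SVP and the LUMO of partner B at -4.4 eV at B3LYP-D3(BJ)/def2-SVP. The gap from the HOMO of partner A to the LUMO of partner B at B3LYP-D3(BJ)/def2-SVP, 1.4 eV, is smaller than the gap from the HOMO of partner B to the LUMO of partner A at B3LYP-D3(BJ)/def2-SVP, 7.7 eV.

How high is the saddle point? The calculation gives a barrier of 4.4 kcal/mol in electronic energy above the complex of the two partners at ωB97M-V/def2-TZVP//B3LYP-D3(BJ)/def2-SVP in the gas phase. The second figure for the board is a barrier of -4.8 kcal/mol in electronic energy above the separated molecules at ωB97M-V/def2-TZVP//B3LYP-D3(BJ)/def2-SVP in the gas phase. The blind forecast of 4.0 kcal/mol for the barrier in electronic energy above the separated molecules at ωB97M-V/def2-TZVP//B3LYP-D3(BJ)/def2-SVP in the gas phase was 8.8 kcal/mol too high. The separated molecules first bind to a complex that lies 9.2 kcal/mol below them; the saddle point lies above that complex and below the separated molecules: hence the minus sign.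

For the whole step we note a -72.0 kcal/mol reaction energy in electronic energy between the separate, relaxed molecules of the two sides at ωB97M-V/def2-TZVP//B3LYP-D3(BJ)/def2-SVP in the gas phase. The shape of the saddle point has a price for each partner: 9.1 kcal/mol of electronic energy to distort partner A into its transition-state shape at B3LYP-D3(BJ)/def2-SVP in the gas phase, and 3.4 kcal/mol of electronic energy to distort partner B into its transition-state shape at B3LYP-D3(BJ)/def2-SVP in the gas phase. Set against that price stands an electronic interaction energy of -20.2 kcal/mol between the two distorted partners at the transition state at B3LYP-D3(BJ)/def2-SVP in the gas phase.

What does the saddle point look like? Take the two new bonds one at a time. The optimised structure has C7-C5 measuring 2.35 Å at the transition state. The forecast of 2.75 Å for C7-C5 was 0.40 Å too long. The other new bond comes in with C2-C8 measuring 2.57 Å. The forecast of 2.15 Å for C2-C8 was 0.42 Å too short. For scale, the finished ring has C7-C5 measuring 1.53 Å at the product end of the path and C2-C8 measuring 1.57 Å.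

How far have the electrons and the bonds come? The charges are IAO charges and the bond orders are of Wiberg's kind, in the IAO basis, at B3LYP-D3(BJ)/def2-SVP. Between the partners, partner A has given up 0.28 e of charge at the transition state, and partner B has taken up 0.28 e of charge at the transition state. The new bonds carry a bond order of 0.24 for C7-C5 at the transition state and a bond order of 0.19 for C2-C8. Inside the partners we read a bond order of 1.55 for C5-C8 and a bond order of 1.48 for N4-C2. C7-C5 has made 24% of its change in bond order, and C2-C8 has made 20% of its change in bond order. The two forming bonds have made 22% of their change in bond order on average. The blind forecast that the transition state would be early holds: the transition state is early.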